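The question: which bonds change in the step `c1(ccc(OCc2ncccc2)cc1)C(=O)N(C[CH:8]=[CH2:2])c1c(C)cc(C)c([c:5]1)-c1[nH]ccn1>>c1c(ccc(c1)OCc1ncccc1)C(N1c2c(C)cc(C)c(-c3ncc[nH]3)[c:5]2[CH2:2][CH:8]C1)=O`, and how high is its barrier?

C5 is the radical carbon of the arene ring and carries no group of its own. One ring neighbour of C5 bears the amide nitrogen; the other bears the imidazole ring. Two methyl groups sit on the arene, one beside the carbon that holds the nitrogen and one beside the carbon that holds the imidazole. The nitrogen carries a benzoyl group, with a pyridylmethoxy group in the para position of its ring, and the allyl group, joined through its methylene. C8 is the inner alkene carbon of that allyl group, and C2 is its terminal carbon.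

Read left to right, the step is a six-membered ring closure by an aryl radical on an allyl group. One bond forms: C2-C5 closes the ring. C2-C8 becomes a single bond, and the product has its radical centre on C8.

Two questions remain for the geometry. How close are C2 and C5 at the saddle, and how does C2-C8 compare there with the same bond in the two minima? The calculation finds a C2-C5 separation of 2.33 Å at the transition state, beside C2-C8 measuring 1.34 Å at the saddle point. Set against these stands C2-C8 measuring 1.33 Å at the start of the path. The other minimum has a C2-C8 length of 1.49 Å at the product end of the path, and the new bond shows C2-C5 at 1.51 Å in the path's last minimum.

How high does the barrier lie, and where does the step finish? The source of both geometries and energies is a neural network potential, OrbMol v2. For the energies, numbers mean gas-phase free energy (1 atm, 298 K, low modes after Grimme), counted from the reactant-side minimum. This closure has a barrier that comes to 6.6 kcal/mol. The step finishes with a reaction energy of -35.3 kcal/mol from start to end of the path. The path started from one starting conformer. The potential imitates ωB97M-V with def2-TZVPD.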